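On seeing `C[Si](C)(C)Cc1cn[c:7]([N:9]=[N+:6]=[N-:4])[n:5]c1>>C[Si](C)(C)Cc1cn[c:7]2[n:9][n:6][n:4][n:5]2c1` the forecaster thought of the azide chain bending round onto the ring nitrogen N5. As drawn, from left to right, this step is an azide-tetrazole ring closure.

I read the drawing first. C7 is a ring carbon between two ring nitrogens, and N5 is one of them. The azide hangs on C7. N9 is its nitrogen bonded to C7, N6 its central nitrogen, N4 its terminal nitrogen. A trimethylsilylmethyl group stands on the ring carbon across from C7. As drawn, N6 carries a positive formal charge and N4 a negative one. The product shows no formal charges. The one bond drawn as new is N5-N4. Nothing is drawn as breaking. The product has a five-membered ring fused to the six-membered ring. That new ring holds one carbon and four nitrogens. I commit to this reading and go on.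

What would someone with only these structures say about the climb? The forecaster reasoned that the electron-poor diazine would weaken N5 as a nucleophile and push the barrier up. The forecaster argued that the azide end N4 would be electrophilic enough to offset this. It reasoned that the five-atom chain would preorganize the geometry and keep the barrier in check.

Next comes the saddle point. The forecaster pictured a soft bending of the azide. It reasoned that charge would shift first and that strong sigma overlap would come afterwards. N5 and N4 should therefore still stand apart at the top. The forecaster judged that this separation would lie midway between the starting gap and the final bond. It concluded that the transition state would be central.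

Now I turn to the calculation. Unless something else is named, an energy here is an electronic energy at ωB97M-V/def2-TZVP on geometries from B3LYP-D3(BJ)/def2-SVP in the gas phase, and a barrier is counted from the reactant at its lowest located minimum.

I start with the two ends of the step. Between them I note a reaction energy in electronic energy between the separate, relaxed molecules of the two sides at ωB97M-V/def2-TZVP//B3LYP-D3(BJ)/def2-SVP in the gas phase that comes to -0.1 kcal/mol.

How high is the climb? The computed path carries a 23.8 kcal/mol barrier in electronic energy above the reactant at its lowest located minimum at ωB97M-V/def2-TZVP//B3LYP-D3(BJ)/def2-SVP in the gas phase. The blind forecast of 22.0 kcal/mol for the barrier in electronic energy above the reactant at its lowest located minimum at ωB97M-V/def2-TZVP//B3LYP-D3(BJ)/def2-SVP in the gas phase was 1.8 kcal/mol too low, which counts as a hit.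

How close are the two nitrogens at the top? The optimised structure has N5-N4 at 1.94 Å at the transition state. The forecast of 2.00 Å for N5-N4 was 0.06 Å too long, which counts as a hit.

The closed ring then has N5-N4 at 1.35 Å at the product end of the path.

I need a measure of bonding next. By bond order is meant the Wiberg bond order in the IAO basis, by charge the IAO charge, at B3LYP-D3(BJ)/def2-SVP.

I take the charges on the two atoms of the new bond. The ring nitrogen carries a charge of -0.33 e on N5 at the reactant end of the path and a charge of -0.19 e on N5 at the transition state. The azide end shows a charge of -0.13 e on N4 at the reactant end of the path and a charge of -0.07 e on N4 at the transition state.

Now the bonds at the saddle point. Here I read N5-N4 with a bond order of 0.47, C7-N9 with a bond order of 1.19 and N6-N4 with a bond order of 2.06.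

How far has the new bond come? N5-N4 has covered 38% of the way to its product bond order. Along the path the bonds change in one stage. On the position of the saddle point, the blind forecast that the transition state would be central does not hold: the transition state is early.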